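Here is what the forecaster could see, and you can see it too: `c1cncc([C:8](=[CH2:3])/[CH:5]=[CH:1]\[CH:4]=[CH:6]/[CH3:11])c1>>c1cncc(/[C:8]([CH3:3])=[CH:5]/[CH:1]=[CH:4]\[CH:6]=[CH2:11])c1`. It also knew the level, the medium and what was being asked. What it could not see was any number of the calculation: no energy, no length, no bond order.

As drawn, from left to right, this step is a [1,7]-sigmatropic hydrogen shift.

Read the drawing with me. What moves? H11 leaves C11, the methyl end of the chain, and lands on C3, the methylene end attached to C8. So H11-C11 breaks and H11-C3 forms. The chain answers by shifting each drawn double bond one place along. C8-C3 drops to a single bond and C5-C8 rises to a double bond. C1-C5 drops to a single bond and C4-C1 rises to a double bond. C6-C4 drops to a single bond and C11-C6 rises to a double bond. The pyridine ring stays attached to C8 on both sides of the arrow.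

What would you make of this from the drawing alone? The forecaster judged that the changes in the double bonds would nearly cancel. It reasoned that the step should then be close to thermoneutral. It also reasoned that C11 and C3 were primary carbons of a similar type. From this the forecaster concluded that the transition state should be central. It pictured H11 roughly midway between C11 and C3. The forecaster expected both partial bonds to be clearly stretched. It expected the breaking bond H11-C11 to be slightly shorter than the forming bond H11-C3.

And the barrier? The forecaster reasoned that a helical transition state would carry a cost in energy, and that H11 would have a long distance to bridge. It argued that the delocalised cyclic array should offset part of that cost. The forecaster concluded with one figure for the barrier and one length for each of those two bonds.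

Now open the calculation. What follows is free energy (harmonic, 1 M) at ωB97M-V/def2-TZVP on geometries from B3LYP-D3(BJ)/def2-SVP in the gas phase wherever nothing else is named, with each barrier counted from the reactant at its lowest located minimum. How high is the climb? With the saddle point and the minima on both sides kept as optimised at B3LYP-D3(BJ)/def2-SVP, the barrier in free energy (harmonic, 1 M) above the reactant at its lowest located minimum in the gas phase comes to 19.4 kcal/mol at B3LYP-D3(BJ)/def2-SVP, 24.0 kcal/mol at M06-2X/def2-TZVP, 17.6 kcal/mol at PBE0-D3(BJ)/def2-SVP, 21.8 kcal/mol at ωB97X-D/def2-SVP and 25.9 kcal/mol at ωB97M-V/def2-TZVP. The blind forecast of 24.0 kcal/mol for the barrier in free energy (harmonic, 1 M) above the reactant at its lowest located minimum at ωB97M-V/def2-TZVP//B3LYP-D3(BJ)/def2-SVP in the gas phase came out 1.9 kcal/mol too low, which counts as a hit.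

Does a surrounding continuum move that climb? Going from the gas phase to the SMD (solvation model based on density) continuum model of acetonitrile at B3LYP-D3(BJ)/def2-SVP, in electronic energy, moves the barrier, counted from the reactant at its lowest located minimum, by 0.4 kcal/mol, which counts as about the same. The other medium gets the same test: going from the gas phase to the SMD (solvation model based on density) continuum model of toluene at B3LYP-D3(BJ)/def2-SVP, in electronic energy, moves the barrier, counted from the reactant at its lowest located minimum, by 0.4 kcal/mol, which counts as about the same.

Now leave the energies and go to the structure at the top of the climb. Charges are IAO charges and bond orders are Wiberg bond orders in the IAO basis, at B3LYP-D3(BJ)/def2-SVP. What happens to the charge on the travelling hydrogen? The calculation has H11 with a charge of 0.14 e at the reactant end of the path and then H11 with a charge of 0.15 e at the transition state. At the carbon it leaves, you find C11 with a charge of -0.39 e at the reactant end of the path and then C11 with a charge of -0.33 e at the transition state. At the carbon that receives it, you find C3 with a charge of -0.28 e at the reactant end of the path and then C3 with a charge of -0.33 e at the transition state.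

How far have the bonds come? The two bonds to the hydrogen show an H11-C3 bond order of 0.45 and an H11-C11 bond order of 0.46. Along the chain you find a C8-C3 bond order of 1.34, a C1-C5 bond order of 1.45 and a C6-C4 bond order of 1.47. Beside them stand a C5-C8 bond order of 1.38, a C4-C1 bond order of 1.39 and a C11-C6 bond order of 1.35. Counted as progress, H11-C3 has made 48% of its change in bond order, and H11-C11 has made 51% of its change in bond order. The two forming and breaking bonds have made 49% of their change in bond order on average. The blind forecast that the transition state would be central holds: the transition state is central. H11-C11 and H11-C3 are about equally far along at the transition state, and the path runs in one stage.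

That leaves the lengths. Look at the forming bond, where the optimised structure has H11-C3 measuring 1.11 Å at the product end of the path. The saddle point itself has H11-C3 measuring 1.37 Å at the transition state. The forecast of 1.46 Å for H11-C3 came out 0.09 Å too long, which counts as a hit. Now the breaking bond, which starts from H11-C11 measuring 1.11 Å at the reactant end of the path. The saddle point has H11-C11 measuring 1.36 Å at the transition state. The forecast of 1.43 Å for H11-C11 came out 0.07 Å too long, which counts as a hit.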